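What has to be known first is what stands beside the reacting atoms. The step as drawn is `FC(F)(F)Oc1cs[c:3]([N:8]=[N+:2]=[N-:6])[n:1]1>>FC(F)(F)Oc1cs[c:3]2[n:8][n:2][n:6][n:1]12`. C3 carries the azide chain through N8, with N2 in the middle and N6 at its end. C3 is also bonded to the ring sulfur and to the ring nitrogen N1, and the other neighbour of N1 is the ring carbon that bears the trifluoromethoxy group. As drawn, from left to right, this step is an azide-tetrazole ring closure. N1-N6 forms, and the new ring runs through C3, N8, N2, N6 and N1.

What should the closure cost, and where should it end? The forecaster reasoned that N1 would have to supply its lone pair to N6. It reasoned that the trifluoromethoxy group would lower the nucleophilicity of N1 and disfavour the closed form somewhat. The forecaster argued that the closed form would have the larger dipole, so that the gas phase should disfavour it. It concluded that the closure would end slightly uphill, close to thermoneutral. The forecaster expected the withdrawing group and the electron-poor ring to slow the closure and to push the barrier a bit up.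

Any answer needs a convention: barriers are counted from the minimum at the reactant end of the path; unless something else is named they are given in electronic energy, in the gas phase, at ωB97M-V/def2-TZVP//B3LYP-D3(BJ)/def2-SVP. How high is the saddle point? The calculation gives a 24.8 kcal/mol barrier in electronic energy above the minimum at the reactant end of the path at ωB97M-V/def2-TZVP//B3LYP-D3(BJ)/def2-SVP in the gas phase. The blind forecast of 24.0 kcal/mol for the barrier in electronic energy above the minimum at the reactant end of the path at ωB97M-V/def2-TZVP//B3LYP-D3(BJ)/def2-SVP in the gas phase was 0.8 kcal/mol too low, which counts as a hit.

Which barrier, though, is meant by that word? Zero-point energy comes in next, with a 24.3 kcal/mol barrier in electronic energy with zero-point energy above the minimum at the reactant end of the path at ωB97M-V/def2-TZVP//B3LYP-D3(BJ)/def2-SVP in the gas phase. Enthalpy brings a 23.7 kcal/mol barrier in enthalpy above the minimum at the reactant end of the path at ωB97M-V/def2-TZVP//B3LYP-D3(BJ)/def2-SVP in the gas phase. For free energy, the harmonic treatment yields a 25.3 kcal/mol barrier in free energy (harmonic, 1 atm) above the minimum at the reactant end of the path at ωB97M-V/def2-TZVP//B3LYP-D3(BJ)/def2-SVP in the gas phase. Treating the low modes after Grimme yields a 25.0 kcal/mol barrier in free energy (low modes after Grimme, 1 atm) above the minimum at the reactant end of the path at ωB97M-V/def2-TZVP//B3LYP-D3(BJ)/def2-SVP in the gas phase. The standard state of a free energy for a dissolved species is the reference concentration at which that species is taken to stand, the molar scale replacing the pressure scale of a gas. On the molar scale the harmonic treatment has a 25.3 kcal/mol barrier in free energy (harmonic, 1 M) above the minimum at the reactant end of the path at ωB97M-V/def2-TZVP//B3LYP-D3(BJ)/def2-SVP in the gas phase. With Grimme's low modes the molar figure is a 25.0 kcal/mol barrier in free energy (low modes after Grimme, 1 M) above the minimum at the reactant end of the path at ωB97M-V/def2-TZVP//B3LYP-D3(BJ)/def2-SVP in the gas phase.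

What do other levels make of the same geometries? With the saddle point and the minima on both sides kept as optimised at B3LYP-D3(BJ)/def2-SVP, the barrier in electronic energy above the minimum at the reactant end of the path in the gas phase comes to 27.5 kcal/mol at B3LYP-D3(BJ)/def2-SVP, 23.4 kcal/mol at B3LYP-D3(BJ)/6-31G(d), 29.0 kcal/mol at M06-2X/def2-TZVP, 27.6 kcal/mol at PBE0-D3(BJ)/def2-SVP and 24.8 kcal/mol at ωB97M-V/def2-TZVP. Taken one at a time, set against B3LYP-D3(BJ)/def2-SVP, B3LYP-D3(BJ)/6-31G(d)//B3LYP-D3(BJ)/def2-SVP lowers the barrier, counted from the minimum at the reactant end of the path, by 4.1 kcal/mol, both in electronic energy in the gas phase. Next, set against B3LYP-D3(BJ)/def2-SVP, M06-2X/def2-TZVP//B3LYP-D3(BJ)/def2-SVP raises the barrier, counted from the minimum at the reactant end of the path, by 1.5 kcal/mol, both in electronic energy in the gas phase. Then, set against B3LYP-D3(BJ)/def2-SVP, PBE0-D3(BJ)/def2-SVP//B3LYP-D3(BJ)/def2-SVP moves the barrier, counted from the minimum at the reactant end of the path, by 0.1 kcal/mol, which counts as about the same, both in electronic energy in the gas phase.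

And what does a surrounding continuum do? Going from the gas phase to a conductor-like polarizable continuum model of toluene at B3LYP-D3(BJ)/def2-SVP, in electronic energy, moves the barrier, counted from the minimum at the reactant end of the path, by 0.4 kcal/mol, which counts as about the same. Next, going from the gas phase to the SMD (solvation model based on density) continuum model of toluene at B3LYP-D3(BJ)/def2-SVP, in electronic energy, moves the barrier, counted from the minimum at the reactant end of the path, by 1.0 kcal/mol, which counts as about the same. Then, going from the gas phase to a conductor-like polarizable continuum model of acetonitrile at B3LYP-D3(BJ)/def2-SVP, in electronic energy, moves the barrier, counted from the minimum at the reactant end of the path, by 0.9 kcal/mol, which counts as about the same. Finally, going from the gas phase to the SMD (solvation model based on density) continuum model of acetonitrile at B3LYP-D3(BJ)/def2-SVP, in electronic energy, lowers the barrier, counted from the minimum at the reactant end of the path, by 1.5 kcal/mol.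

Where does the step lead? The closure comes with a reaction energy of 6.0 kcal/mol in electronic energy between the minima at the two ends of the path at ωB97M-V/def2-TZVP//B3LYP-D3(BJ)/def2-SVP in the gas phase. Beside that stands a reaction energy of 12.6 kcal/mol in electronic energy between the minima at the two ends of the path at B3LYP-D3(BJ)/def2-SVP in the gas phase. The blind forecast of 3.0 kcal/mol for the reaction energy in electronic energy between the minima at the two ends of the path at ωB97M-V/def2-TZVP//B3LYP-D3(BJ)/def2-SVP in the gas phase was 3.0 kcal/mol too low.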